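I start with the ring in which the bonds change, and for that I need the drawing: `C[S@@:3]([CH2:4][C:9](c1ccccc1F)=[CH2:8])=[O:1]>>C[S:3][O:1][CH2:8][C:9](c1ccccc1F)=[CH2:4]`. At the saddle point the reacting atoms form a ring of five atoms: O1, S3, C4, C9 and C8. I walk around it. On the left, S3 carries a methyl group, O1 and C4. C4 is joined to C9. C9 carries the fluorinated benzene ring and is double-bonded to C8. On the right, O1 stands between S3 and C8, and the double bond runs from C9 to C4.

As drawn, from left to right, this step is a [2,3]-sigmatropic rearrangement of an allylic sulfoxide or selenoxide (the Mislow-Evans type).

Now I read off the changes. C8-O1 forms. C4-S3 breaks. S3-O1 drops to a single bond. C8-C9 drops to a single bond. C9-C4 rises to a double bond. That is the whole drawn change, and the methyl group and the benzene ring stay where they are.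

The saddle point and the minima on both sides were optimised at B3LYP-D3(BJ)/def2-SVP in gas phase. Every other level is a single point on those geometries. Three things are open. How high is the barrier at each level? What is the reaction energy at each level? Which way does each shift go, and by how much?

I fix the convention now: unless something else is named, barriers are counted from the reactant at its lowest located minimum and given in electronic energy, in the gas phase, at B3LYP-D3(BJ)/def2-SVP. The level of the geometry comes first, and there I find a barrier of 12.7 kcal/mol above the reactant at its lowest located minimum, in electronic energy at B3LYP-D3(BJ)/def2-SVP in the gas phase. I take the next basis set and get a barrier of 15.1 kcal/mol above the reactant at its lowest located minimum, in electronic energy at B3LYP/6-31G(d)//B3LYP-D3(BJ)/def2-SVP in the gas phase. Next comes a barrier of 14.4 kcal/mol above the reactant at its lowest located minimum, in electronic energy at B3LYP-D3(BJ)/6-31G(d)//B3LYP-D3(BJ)/def2-SVP in the gas phase. I stay with that basis set, switch functional and write down a barrier of 19.2 kcal/mol above the reactant at its lowest located minimum, in electronic energy at M06-2X/6-31G(d)//B3LYP-D3(BJ)/def2-SVP in the gas phase. For the last level, functional and basis set both change, and the calculation arrives at a barrier of 20.9 kcal/mol above the reactant at its lowest located minimum, in electronic energy at ωB97X-D/6-311+G(d,p)//B3LYP-D3(BJ)/def2-SVP in the gas phase.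

Now the far end of the path, where O1 is bonded to C8 and C4 has left S3. I keep the same sequence. The level of the geometry has a reaction energy that comes to -10.0 kcal/mol between the reactant and the product, each at its lowest located minimum, in electronic energy at B3LYP-D3(BJ)/def2-SVP in the gas phase. Then I note a reaction energy that comes to -8.8 kcal/mol between the reactant and the product, each at its lowest located minimum, in electronic energy at B3LYP/6-31G(d)//B3LYP-D3(BJ)/def2-SVP in the gas phase. The next line of my working is a reaction energy that comes to -7.6 kcal/mol between the reactant and the product, each at its lowest located minimum, in electronic energy at B3LYP-D3(BJ)/6-31G(d)//B3LYP-D3(BJ)/def2-SVP in the gas phase. After that I have a reaction energy that comes to -11.6 kcal/mol between the reactant and the product, each at its lowest located minimum, in electronic energy at M06-2X/6-31G(d)//B3LYP-D3(BJ)/def2-SVP in the gas phase. I close this round with a reaction energy that comes to -5.7 kcal/mol between the reactant and the product, each at its lowest located minimum, in electronic energy at ωB97X-D/6-311+G(d,p)//B3LYP-D3(BJ)/def2-SVP in the gas phase.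

Back to the saddle point for the shifts, one level at a time. I begin where the barriers began: with B3LYP-D3(BJ)/def2-SVP as the reference, B3LYP/6-31G(d)//B3LYP-D3(BJ)/def2-SVP gives a barrier, counted from the reactant at its lowest located minimum, that is 2.4 kcal/mol higher, in electronic energy in the gas phase. On to the second: with B3LYP-D3(BJ)/def2-SVP as the reference, B3LYP-D3(BJ)/6-31G(d)//B3LYP-D3(BJ)/def2-SVP gives a barrier, counted from the reactant at its lowest located minimum, that is 1.7 kcal/mol higher, in electronic energy in the gas phase. I commit to the third: with B3LYP-D3(BJ)/def2-SVP as the reference, M06-2X/6-31G(d)//B3LYP-D3(BJ)/def2-SVP gives a barrier, counted from the reactant at its lowest located minimum, that is 6.5 kcal/mol higher, in electronic energy in the gas phase. One remains: with B3LYP-D3(BJ)/def2-SVP as the reference, ωB97X-D/6-311+G(d,p)//B3LYP-D3(BJ)/def2-SVP gives a barrier, counted from the reactant at its lowest located minimum, that is 8.2 kcal/mol higher, in electronic energy in the gas phase. Outside that comparison, ωB97M-V/def2-TZVP, which benchmarks usually find more accurate, gives this step a barrier of 25.3 kcal/mol and a reaction energy of +1.3 kcal/mol on the same geometries. In solution an allylic sulfoxide is as a rule more stable than its sulfenate, so that rearrangement usually runs slightly uphill.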